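In `[N-:3]=[N+:7]=[O:9].COC(OC)[C:8]1=[CH:4]CCC1>>COC(OC)[C@:8]12CCC[C@H:4]1[O:9][N:7]=[N:3]2`, the alkene carbon C8 carries a carbon bearing two methoxy groups and has no hydrogen, while C4 carries one hydrogen. Both alkene carbons stand in a five-membered carbon ring. In the other molecule, N3 and O9 are the two ends of a three-atom chain with N7 in the middle; N7 bears the formal positive charge and N3 the formal negative one.

Which bonds must change? On the product side O9 is bonded to C4 and N3 to C8, so two bonds form: O9-C4 and N3-C8. C4-C8 drops to a single bond. O9-N7 drops to a single bond. The product carries another five-membered ring, made of O9, N7, N3, C8 and C4.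

As drawn, from left to right, this step is a 1,3-dipolar cycloaddition of nitrous oxide to an alkene.

Where was the saddle point found? The saddle point and the minima on both sides were optimised at B3LYP-D3(BJ)/def2-SVP in gas phase, and at the saddle point the reacting atoms form a ring of five atoms. Every other level here is a single point on those geometries.

How high is the barrier at the geometry's own level, what reaction energy comes with it, and how far do these two numbers differ from level to level?

What follows is electronic energy at B3LYP-D3(BJ)/def2-SVP in the gas phase, with each barrier counted from the separated molecules, wherever nothing else is named. The calculation arrives at a 19.8 kcal/mol barrier above the separated molecules, in electronic energy at B3LYP-D3(BJ)/def2-SVP in the gas phase. For the two sides of the drawing it has a reaction energy that comes to -13.6 kcal/mol between the separate, relaxed molecules of the two sides, in electronic energy at B3LYP-D3(BJ)/def2-SVP in the gas phase.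

What does B3LYP-D3(BJ)/6-31G(d) give? On those geometries the calculation returns an 18.2 kcal/mol barrier above the separated molecules, in electronic energy at B3LYP-D3(BJ)/6-31G(d)//B3LYP-D3(BJ)/def2-SVP in the gas phase. For the two sides it yields a reaction energy that comes to -17.0 kcal/mol between the separate, relaxed molecules of the two sides, in electronic energy at B3LYP-D3(BJ)/6-31G(d)//B3LYP-D3(BJ)/def2-SVP in the gas phase. With B3LYP-D3(BJ)/def2-SVP as the reference, B3LYP-D3(BJ)/6-31G(d)//B3LYP-D3(BJ)/def2-SVP gives a barrier, counted from the separated molecules, that is 1.6 kcal/mol lower, in electronic energy in the gas phase.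

Which numbers belong to B3LYP-D3(BJ)/def2-TZVP? On the same geometries the step carries a 23.7 kcal/mol barrier above the separated molecules, in electronic energy at B3LYP-D3(BJ)/def2-TZVP//B3LYP-D3(BJ)/def2-SVP in the gas phase. Its companion for the two sides is a reaction energy that comes to -8.3 kcal/mol between the separate, relaxed molecules of the two sides, in electronic energy at B3LYP-D3(BJ)/def2-TZVP//B3LYP-D3(BJ)/def2-SVP in the gas phase. With B3LYP-D3(BJ)/def2-SVP as the reference, B3LYP-D3(BJ)/def2-TZVP//B3LYP-D3(BJ)/def2-SVP gives a barrier, counted from the separated molecules, that is 3.9 kcal/mol higher, in electronic energy in the gas phase.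

One level remains: what does ωB97X-D/6-311+G(d,p) give for the saddle point and for the two sides? Again on those geometries, the step meets a 24.6 kcal/mol barrier above the separated molecules, in electronic energy at ωB97X-D/6-311+G(d,p)//B3LYP-D3(BJ)/def2-SVP in the gas phase. Beside that barrier stands a reaction energy that comes to -16.0 kcal/mol between the separate, relaxed molecules of the two sides, in electronic energy at ωB97X-D/6-311+G(d,p)//B3LYP-D3(BJ)/def2-SVP in the gas phase. With B3LYP-D3(BJ)/def2-SVP as the reference, ωB97X-D/6-311+G(d,p)//B3LYP-D3(BJ)/def2-SVP gives a barrier, counted from the separated molecules, that is 4.8 kcal/mol higher, in electronic energy in the gas phase.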